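In the reaction `FC(F)(F)O[C:5](/[CH:7]=[CH:3]/CCC[CH:8]=[CH2:9])=[CH2:1]>>FC(F)(F)O[C:5]1=[CH:7][C@@H:3]2CCC[C@@H:8]2[CH2:9][CH2:1]1`, a trifluoromethoxy group stands on C5, which also carries the methylene end C1 and is joined to C7. A chain of three methylene groups links C3 to C8, and C8 carries the methylene end C9. Two bonds form, C3-C8 and C1-C9. C7-C5 rises to a double bond, while C3-C7, C5-C1 and C8-C9 each drop to a single bond. The product holds a six-membered ring and a five-membered ring, and the two rings share C3-C8. The step drawn here, read from left to right, is an intramolecular Diels-Alder reaction. The saddle point and the minima on both sides were optimised at B3LYP-D3(BJ)/def2-SVP, and at the saddle point the ring fusion at C3-C8 is cis. Each further level below is a single point on these optimised structures. How high is the barrier of this step, what reaction energy goes with it, and how far do these numbers differ from level to level? What follows is electronic energy at B3LYP-D3(BJ)/def2-SVP in the gas phase wherever nothing else is named, with each barrier counted from the reactant at its lowest located minimum. The optimised structures give a 21.3 kcal/mol barrier in electronic energy above the reactant at its lowest located minimum at B3LYP-D3(BJ)/def2-SVP in the gas phase. For the whole step, the calculation finds a reaction energy of -36.4 kcal/mol in electronic energy between the separate, relaxed molecules of the two sides at B3LYP-D3(BJ)/def2-SVP in the gas phase. The first comparison changes the basis set alone, to B3LYP-D3(BJ)/6-31G(d). The step then has a 20.6 kcal/mol barrier in electronic energy above the reactant at its lowest located minimum at B3LYP-D3(BJ)/6-31G(d)//B3LYP-D3(BJ)/def2-SVP in the gas phase. Its overall change comes to a reaction energy of -36.8 kcal/mol in electronic energy between the separate, relaxed molecules of the two sides at B3LYP-D3(BJ)/6-31G(d)//B3LYP-D3(BJ)/def2-SVP in the gas phase. In electronic energy in the gas phase, the change from B3LYP-D3(BJ)/def2-SVP to B3LYP-D3(BJ)/6-31G(d)//B3LYP-D3(BJ)/def2-SVP moves the barrier, counted from the reactant at its lowest located minimum, by 0.7 kcal/mol, which counts as about the same. Two further levels share one functional and differ in basis set. The first of these yields a 25.3 kcal/mol barrier in electronic energy above the reactant at its lowest located minimum at ωB97X-D/def2-SVP//B3LYP-D3(BJ)/def2-SVP in the gas phase. Beside it stands a reaction energy of -44.7 kcal/mol in electronic energy between the separate, relaxed molecules of the two sides at ωB97X-D/def2-SVP//B3LYP-D3(BJ)/def2-SVP in the gas phase. In electronic energy in the gas phase, the change from B3LYP-D3(BJ)/def2-SVP to ωB97X-D/def2-SVP//B3LYP-D3(BJ)/def2-SVP raises the barrier, counted from the reactant at its lowest located minimum, by 4.0 kcal/mol. The second of the pair yields a 28.8 kcal/mol barrier in electronic energy above the reactant at its lowest located minimum at ωB97X-D/def2-TZVP//B3LYP-D3(BJ)/def2-SVP in the gas phase. The whole step there has a reaction energy of -38.9 kcal/mol in electronic energy between the separate, relaxed molecules of the two sides at ωB97X-D/def2-TZVP//B3LYP-D3(BJ)/def2-SVP in the gas phase. In electronic energy in the gas phase, the change from B3LYP-D3(BJ)/def2-SVP to ωB97X-D/def2-TZVP//B3LYP-D3(BJ)/def2-SVP raises the barrier, counted from the reactant at its lowest located minimum, by 7.5 kcal/mol. The remaining level is M06-2X/6-311+G(d,p). The calculation there arrives at a 26.2 kcal/mol barrier in electronic energy above the reactant at its lowest located minimum at M06-2X/6-311+G(d,p)//B3LYP-D3(BJ)/def2-SVP in the gas phase. The overall change is a reaction energy of -37.7 kcal/mol in electronic energy between the separate, relaxed molecules of the two sides at M06-2X/6-311+G(d,p)//B3LYP-D3(BJ)/def2-SVP in the gas phase. In electronic energy in the gas phase, the change from B3LYP-D3(BJ)/def2-SVP to M06-2X/6-311+G(d,p)//B3LYP-D3(BJ)/def2-SVP raises the barrier, counted from the reactant at its lowest located minimum, by 4.9 kcal/mol.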